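What sits on the reacting atoms as drawn? In `C/[N+:9]([CH2-:6])=[CH:3]/C#N` a cyano group and a hydrogen sit on C3, two hydrogens sit on C6, and a methyl group sits on N9, the nitrogen that stands between these two carbons. In `CO/[CH:4]=[CH:8]/C` a methoxy group and a hydrogen sit on C4, and a methyl group and a hydrogen sit on C8. The reaction as drawn is `C/[N+:9]([CH2-:6])=[CH:3]/C#N.CO/[CH:4]=[CH:8]/C>>CO[C@@H:4]1[CH2:6][N:9](C)[C@H:3](C#N)[C@H:8]1C`. As drawn, from left to right, this step is a 1,3-dipolar cycloaddition of an azomethine ylide to an alkene.

Where do the formal charges stand in the two molecules? The three-atom chain of the ylide holds both of them: N9 carries a formal positive charge and the methylene end C6 a formal negative charge. N9 is drawn with a double bond to C3 and a single bond to C6. The alkene carries no formal charge, and its one double bond joins C8 and C4.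

Which atoms of the two molecules join? The labels in the product answer that. The new bond C3-C8 forms between the carbon with the cyano group and the alkene carbon with the methyl group. The new bond C6-C4 forms between the methylene end and the alkene carbon with the methoxy group. C8-C4 drops to a single bond, and so does N9-C3.

What is new in the product? `CO[C@@H:4]1[CH2:6][N:9](C)[C@H:3](C#N)[C@H:8]1C` holds a five-membered ring, a pyrrolidine, with nitrogen as its one heteroatom. N9 and C6 carry no formal charge in it, and C6 is a ring methylene. Three ring carbons, C3, C8 and C4, are drawn as stereocentres.

Geometries from B3LYP-D3(BJ)/def2-SVP; on them electronic energies in the gas phase, barriers from the separated molecules. The transition state computed for this step is the endo one. Endo and exo go by the alkene's methyl group here, and not by its ether group.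

Between B3LYP-D3(BJ)/def2-SVP and B3LYP-D3(BJ)/def2-TZVP this step's barrier moves by +4.2 kcal/mol: from 4.7 kcal/mol to 8.9 kcal/mol. Of its class 61 steps are computed alike: for them that move has a median of +3.4 kcal/mol, and eight of ten lie between +2.9 kcal/mol and +4.0 kcal/mol: this step lies over the upper end of that span. What to allow for on a next step of this class computed alike: 0.6 kcal/mol around the barrier at B3LYP-D3(BJ)/def2-SVP with the class's median added, as in eight of ten or more of these steps. This step's own sum, 8.1 kcal/mol, misses its barrier at B3LYP-D3(BJ)/def2-TZVP by 0.8 kcal/mol: more than the allowance; with nothing added the two barriers lie 4.2 kcal/mol apart; this step is one of the 61 steps counted.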